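Start at the reactant end of the path, where no bond has begun to change and the left side of `CC(=O)/[CH:4]=[N+:8](/C)[O-:5].CCO[C:6]#[CH:7]>>CCO[C:6]1=[CH:7][C@H:4](C(C)=O)[N:8](C)[O:5]1` is all there is. As drawn, from left to right, this step is a 1,3-dipolar cycloaddition of a nitrone to an alkyne.

I read the two partners one at a time. The nitrone `CC(=O)/[CH:4]=[N+:8](/C)[O-:5]` is an open chain. C4 carries one hydrogen and an acetyl group, and a double bond joins it to N8. N8 carries a methyl group and O5, with the formal positive charge on N8 and the formal negative charge on O5. The three atoms of this molecule that matter here run C4, N8, O5, and the two ends of that chain are C4 and O5.

The alkyne `CCO[C:6]#[CH:7]` has a terminal triple bond between C6 and C7. C7 carries one hydrogen. C6 carries an ethoxy group, joined through its oxygen. The two alkyne carbons are therefore different as drawn: one bears an oxygen and the other a hydrogen.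

Now the connections. Two bonds form: C4-C7 and O5-C6. The carbon with the acetyl group ends up joined to the alkyne carbon with the hydrogen, and the nitrone oxygen ends up on the carbon with the ethoxy group. In the product `CCO[C:6]1=[CH:7][C@H:4](C(C)=O)[N:8](C)[O:5]1` the ring runs from C6 through C7, C4, N8 and O5 back to C6. C4-N8 drops to a single bond. C7-C6 drops from a triple to a double bond, and C6 now holds both the ethoxy group and the ring oxygen O5. N8 and O5 stay joined, N8 keeps its methyl group, and the drawn product carries no formal charges. C4 now holds four single bonds, to its hydrogen, the acetyl group, N8 and C7, and the product is drawn with a defined stereocentre there. The acetyl group stays on C4 as a ketone.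

At the saddle point the reacting atoms form a ring of five atoms, and the acetyl group is s-trans: its oxygen lies on the side of its bond to C4 away from the double bond C4-N8. How far along are C4-C7 and O5-C6 at that point?

At B3LYP-D3(BJ)/def2-SVP in the gas phase: electronic energies, counted from the complex of the two partners; a bond's progress is the share made of its change in Wiberg bond order between the path's two ends. 14.9 kcal/mol is the barrier, -46.3 kcal/mol the reaction energy. The saddle point in numbers: C4-C7 2.16 Å (bond order 0.33) and O5-C6 2.26 Å (bond order 0.25). There the two forming bonds have come 28% of their way on the mean; in its class, 258 steps computed alike, the median is 31% and eight of ten lie between 28% and 33%: this step lies at the lower edge of that span, within a point of its end. Cut in two at their median reaction energy, -43.2 kcal/mol, these steps part so: the more downhill half has its saddle points at a median of 29%, the other half at 32%: in this class the bonds have come less far at the saddle points of the more downhill steps; this step is of the more downhill half. Three classes, computed alike and ordered by their median reaction energies, each with that median and, behind it, the median of how far the bonds have come at its saddle points: this step's class, 258 steps: -43.2 kcal/mol, 31%; a gas-phase addition of the O-H bond of a single water or alcohol molecule across a carbonyl oxide, 79 steps: -31.0 kcal/mol, 27%; a selenoxide syn elimination, 78 steps: -6.5 kcal/mol, 46%. On a next step of this step's class allow for 3 points to either side of the class's median: eight of ten or more of its steps lie within that; less far the more downhill that next step is.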